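The reaction as drawn is `N#CC[C:9](CC#N)=[S+:7][O-:3].FC(F)(F)[C:2]#[C:1]C(F)(F)F>>N#CC[C:9]1(CC#N)[S:7][O:3][C:1](C(F)(F)F)=[C:2]1C(F)(F)F`. The substituents can be read directly from these structures. On the carbon C9 of `N#CC[C:9](CC#N)=[S+:7][O-:3]` sit two identical groups, each a methylene carbon carrying a cyano group, so each cyano group stands one atom away from C9, and C9 carries no hydrogen. C9 is double-bonded to S7, which bears a formal positive charge. O3 is bonded to S7 as its sole neighbour and bears a formal negative charge. S7 and O3 carry no further substituent. In `FC(F)(F)[C:2]#[C:1]C(F)(F)F` the triple bond C2-C1 has one trifluoromethyl group on each of its two carbons. The two alkyne carbons are identical as drawn, so the labels C1 and C2 are a matter of bookkeeping.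

As drawn, from left to right, this step is a 1,3-dipolar cycloaddition of a sulfine (a thiocarbonyl oxide) to an alkyne.

The three atoms C9, S7 and O3 of the sulfine meet the two atoms C2 and C1 of the alkyne. Two bonds form and none breaks. C9-C2 is a new bond between two carbons, and O3-C1 is a new bond between the oxygen and the remaining alkyne carbon. C9-S7 drops to a single bond. C2-C1, a triple bond in the reactant, drops to a double bond. S7-O3 is drawn as a single bond on both sides of the arrow. The product `N#CC[C:9]1(CC#N)[S:7][O:3][C:1](C(F)(F)F)=[C:2]1C(F)(F)F` carries no formal charges. It contains a ring of five atoms, in the sequence C9, S7, O3, C1, C2, closed by C9-C2. In this ring C9 has four single bonds: to S7, to C2 and to its two methylene carbons, which still carry their cyano groups. C1 carries O3 and one trifluoromethyl group, C2 carries C9 and the other trifluoromethyl group, and the double bond joins C1 to C2.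

At the saddle point the reacting atoms form a ring of five atoms. The structures establish connectivity and formal charge, while the position of the saddle point along the path is a question for the calculation. A path was followed from the saddle point to both ends.

At B3LYP-D3(BJ)/def2-SVP in the gas phase: electronic energies, counted from the complex of the two partners; a bond's progress is the share made of its change in Wiberg bond order between the path's two ends. 15.6 kcal/mol is the barrier, -59.6 kcal/mol the reaction energy. At the saddle point C9-C2 measures 2.37 Å (bond order 0.27) and O3-C1 measures 2.03 Å (bond order 0.33). On the mean the two forming bonds have come 28% of their way at the saddle point; the 405 steps of its class computed alike show a median of 30%, eight of ten between 28% and 31%: this step lies at the lower edge of that span, within a point of its end. Halved at the median of their reaction energies, -57.5 kcal/mol, these steps show a median of 29% at the saddle points of the more downhill half and of 30% in the other half: within a point of each other: in this class the two halves do not part; this step is of the more downhill half. Beside two other classes computed alike, from the most downhill on, each with its median reaction energy and the median of how far the bonds have come at its saddle points: this step's class, 405 steps: -57.5 kcal/mol, 30%; a hetero-Diels-Alder reaction of a heterodiene with an alkene, 165 steps: -29.0 kcal/mol, 35%; a [1,7]-sigmatropic hydrogen shift, 67 steps: -3.7 kcal/mol, 49%. A next step of this step's class has 2 points to allow for around the class's median: eight of ten or more of its steps keep within that. A basis as small as def2-SVP describes oxidised sulfur poorly. With the geometries unchanged, a better level, ωB97M-V/def2-TZVP, gives this step a barrier of 22.2 kcal/mol and a reaction energy of -51.8 kcal/mol. At ωB97M-V/def2-TZVP the median reaction energy for this step's class would be about -50 kcal/mol in place of -57.5 kcal/mol.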